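The case for discussion is a single rearrangement on a fluorinated benzene ring, and the drawn structures already say a good deal. In `Fc1cc(F)c[c:9]([N+:5]#[C-:3])c1` the ring carbon C9 carries the isocyanide group, bound through N5, and C3 is the terminal carbon of that group. N5 bears a formal positive charge and C3 a formal negative one. The two ring carbons next to C9 each bear a hydrogen, and a fluorine stands on each of the ring carbons one position further round. In `Fc1cc(F)c[c:9]([C:3]#[N:5])c1` the same six-membered ring, with the same two fluorines, carries a cyano group, now bound through C3, with N5 as the terminal atom and no formal charges anywhere. The same atoms stand on both sides of the reaction arrow, and no second reagent appears in it.

The list of changes is short. C9-C3 forms and C9-N5 breaks. C3 and N5 stay joined by a triple bond as drawn, and the ring keeps its substituents.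

Three questions stay open, and the drawings settle none of them. How high is the barrier to this shift of the ring from N5 to C3? Where on the path does the transition state lie? And do the two bonds change together or one after the other?

To follow the path from the reactant end, two conventions are needed. Throughout, barriers are counted from the minimum at the reactant end of the path; unless something else is named they are given in electronic energy, in the gas phase, at B3LYP-D3(BJ)/def2-SVP. Likewise, bond orders are Wiberg bond orders in the IAO basis.

The atoms to watch are C9, C3 and N5: the span between the ring carbon and the terminal carbon, and the length of the bond that holds the ring to nitrogen. 26% into the stretch of the path in which the bonds change, the electronic energy at B3LYP-D3(BJ)/def2-SVP in the gas phase stands at 31.7 kcal/mol above the minimum at the reactant end of the path; C9-C3 is 2.01 Å long (bond order 0.20), C9-N5 is 1.48 Å long (0.87).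

The next thing to locate is the top of the path. In the calculation, the transition state lies at 62% of the stretch of the path in which the bonds change. As for its character, judged by how far the bond changes have come, the transition state is central.

The height of that top is the next matter. The calculation gives a barrier of 42.5 kcal/mol in electronic energy above the minimum at the reactant end of the path at B3LYP-D3(BJ)/def2-SVP in the gas phase. Beside it stands a barrier of 37.5 kcal/mol in electronic energy above the minimum at the reactant end of the path at ωB97M-V/def2-TZVP//B3LYP-D3(BJ)/def2-SVP in the gas phase.

The remaining question concerns the two bonds themselves, taken one at a time. On the bond that forms, C9-C3 reaches half of its change at 54% of the stretch of the path in which the bonds change. On the bond that breaks, C9-N5 reaches half of its change at 57% of that stretch. For the path as a whole, along the path the bonds change in one stage.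

Toward the product end of the stretch, the same two distances from the ring carbon are what to look at, and 96% into the stretch of the path in which the bonds change, the electronic energy at B3LYP-D3(BJ)/def2-SVP in the gas phase stands at 23.6 kcal/mol above the minimum at the reactant end of the path; C9-C3 is 1.49 Å long (bond order 0.99), C9-N5 is 2.18 Å long (0.06).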